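Structures first. Ethyl case as drawn: `CC[CH:3]=[N+:4]=[N-:5].C[C:6]#[C:9]c1ccoc1>>CC[C@@H:3]1[N:4]=[N:5][C:9](c2ccoc2)=[C:6]1C`. Phenyl case as drawn: `c1ccc([CH:3]=[N+:4]=[N-:5])cc1.C[C:6]#[C:9]c1ccoc1>>C[C:6]1=[C:9](c2ccoc2)[N:5]=[N:4][C@H:3]1c1ccccc1`. The alkyne partner is the same in both, `C[C:6]#[C:9]c1ccoc1`: C6 carries a methyl group and C9 carries the furan ring. The one change sits on C3, the diazo carbon, with an ethyl group in one member and a phenyl group in the other. C3 is itself a reacting atom: C3-C6 forms in this step, and so does N5-C9. That closes a five-membered ring of C3, N4, N5, C9 and C6. C3-N4 drops to a single bond and C6-C9 drops to a double bond.

The forecaster reasoned that an alkyne with only a methyl group and a furan ring would not be electron-poor. It argued that the filled orbital of the dipole and the empty orbital of the alkyne should then matter most, a mistaken inference, since that pairing, though usual for diazoalkanes, is strongest with an electron-poor alkyne. It expected anything that raised that filled orbital and kept the dipole easy to bend to bring the barrier down. The forecaster pictured ethyl as a simple inductive donor that would make C3 more nucleophilic at no cost in conjugation. The forecaster reasoned that phenyl would spread the negative character of C3 into its ring and stabilize the diazo reactant. It expected part of that delocalization to be lost when C3 pyramidalizes, and it thought the phenyl dipole would pay a larger distortion penalty. The forecaster concluded that the ethyl member should have the lower barrier, and it guessed a definite size for the gap.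

Here the level is ωB97M-V/def2-TZVP//B3LYP-D3(BJ)/def2-SVP in the gas phase, energies are told in electronic energy and a barrier is measured from the complex of the two partners, save where something else is named. The blind forecast that the ethyl member would have the lower barrier holds: the barrier in electronic energy above the complex of the two partners at ωB97M-V/def2-TZVP//B3LYP-D3(BJ)/def2-SVP in the gas phase for the ethyl member, 21.1 kcal/mol, is lower than that for the phenyl member, 23.6 kcal/mol. On the size of that gap, the barrier in electronic energy above the complex of the two partners at ωB97M-V/def2-TZVP//B3LYP-D3(BJ)/def2-SVP in the gas phase of the ethyl member lies 2.5 kcal/mol below that of the phenyl member. The blind forecast of 2.0 kcal/mol for the gap by which the ethyl member would lie below the other, both barriers taken in electronic energy above the complex of the two partners at ωB97M-V/def2-TZVP//B3LYP-D3(BJ)/def2-SVP in the gas phase, came out 0.5 kcal/mol too small, which counts as a hit.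

Now the two transition states. By bond order is meant the Wiberg bond order in the IAO basis, by charge the IAO charge, at B3LYP-D3(BJ)/def2-SVP. The group sits on C3, and the bonds to ask about are C3-C6 and N5-C9, along with the charges on their four atoms. The two members are about the same in the mean share of their change in bond order that the two forming bonds have made, the charge on C3, the charge on N5, the charge on C6 and the charge on C9, all at the transition state. As for the position along the path, the transition state is early in both members. How evenly do the two forming bonds change? On that, the synchronicity at the transition state of the phenyl member, 0.91, is larger than that at the transition state of the ethyl member, 0.85.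

Then the end of the step, with the new ring closed. For this, the reaction energy in electronic energy between the minima at the two ends of the path at ωB97M-V/def2-TZVP//B3LYP-D3(BJ)/def2-SVP in the gas phase for the phenyl member, -47.6 kcal/mol, is higher than that for the ethyl member, -54.1 kcal/mol.

The optimised structures also carry a barrier for the ethyl member of 19.1 kcal/mol in electronic energy above the complex of the two partners at B3LYP-D3(BJ)/def2-SVP in the gas phase. Beside it stands a barrier for the phenyl member of 21.9 kcal/mol in electronic energy above the complex of the two partners at B3LYP-D3(BJ)/def2-SVP in the gas phase.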